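`CC[C:7]1=[CH:6][CH:2]=[CH:5][C@@H:4]1[Si:1](C)(C)C>>CC[C:7]1([Si:1](C)(C)C)[CH:6]=[CH:2][CH:5]=[CH:4]1`

`C[Si:1](C)(C)[C@@H:4]1[CH:5]=[CH:2][CH:6]=[C:7]1c1ccco1>>C[Si:1](C)(C)[C:7]1(c2ccco2)[CH:4]=[CH:5][CH:2]=[CH:6]1`

Taken from left to right as drawn, the one reaction is a [1,5]-sigmatropic shift of a silyl group around a cyclopentadiene ring and so is the other.

The single change between the two structures: the ethyl member has an ethyl group on C7, and the 2-furyl member has a 2-furyl group on that atom. On the left-hand side of each reaction stands a cyclopentadiene ring carrying the trimethylsilyl group on C4. C4 is the one ring carbon with four single bonds: to silicon, to hydrogen, to C5 and to C7. On the right-hand side stands a cyclopentadiene ring carrying the trimethylsilyl group on C7. Here C7 is the ring carbon with four single bonds: to silicon, to the ethyl or 2-furyl group, to C4 and to C6.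

For both members the bond Si1-C7 forms and the bond Si1-C4 is lost. In the ring, C4-C5 rises to a double bond and C6-C2 rises to a double bond. C7-C6 drops to a single bond and C2-C5 drops to a single bond.

Note on the changed group: it stands directly on C7, an atom whose bonds change, on each side. On the left-hand side, C7 is next to the silicon-bearing C4. On the right-hand side, the group shares C7 with silicon.

Only the medium changes; the reaction energies stay electronic and at B3LYP-D3(BJ)/def2-SVP; either member's reaction energy is a difference between the reactant and the product, each at its lowest located minimum: right-hand side less left-hand side; lower means more negative or less positive, and a lower member is named only where the two differ by more than 1.0 kcal/mol; the structures of reactants and products were optimised once, in the gas phase, and both media use them.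

For the reaction energy in the gas phase the calculation returns 3.4 kcal/mol for the ethyl member and 7.5 kcal/mol for the 2-furyl member: a difference of 4.1 kcal/mol, and the ethyl member lies lower.

Taken in a conductor-like polarizable continuum model of acetonitrile, the reaction energy is 3.7 kcal/mol in the ethyl member's case and 7.6 kcal/mol in the 2-furyl member's; the difference comes to 3.9 kcal/mol, and the lower value belongs to the ethyl member.

The difference, the 2-furyl member's reaction energy less the ethyl member's, is what a formal exchange would cost or give: the 2-furyl member's reaction forwards together with the ethyl member's backwards.

The ethyl member's reaction energy shifts by +0.3 kcal/mol between the gas phase and the conductor-like model of acetonitrile; the 2-furyl member's shifts by +0.1 kcal/mol; that takes the difference from +4.1 kcal/mol to +3.9 kcal/mol: a change of 0.2 kcal/mol.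

For this class the count runs over 127 pairs, which draw on 106 reactions: 0.4 kcal/mol is the median size of a difference's change, 0.2 kcal/mol that of a reaction energy's shift; in eight pairs out of ten the change is 0.6 kcal/mol or less; a lower member is named in the gas phase in 108 pairs; in the conductor-like model of acetonitrile that member stays lower in 104, gives way in none, and the call is too close in 4; that count includes this pair.

If the pair is a new one of this class, the difference in the gas phase is kept as the estimate in the conductor-like model of acetonitrile, with 0.6 kcal/mol either way covering eight cases out of ten; of the 108 ranked pairs the ranking survives in 104; in this class one reaction energy alone shifts no more than a difference changes: 0.2 kcal/mol against 0.4 kcal/mol in the median; the accuracy of the continuum model is not what these counts test.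

The rule, applied to this pair, misses by 0.2 kcal/mol, within the 0.6 kcal/mol allowed; the ethyl member stays the lower member, in the gas phase and in the conductor-like model of acetonitrile.

How often such an estimate holds was counted on some computed cases of the class; for further cases it may hold less often.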